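The question: when the formyl group of `COCC1=CC=C[C@]1(C)C=O` shifts around the ring, which of the two neighbouring ring carbons does it reach over the lower barrier, and by how much?

With labels the molecule reads `COC[C:6]1=[CH:2][CH:9]=[CH:8][C@:3]1(C)[CH:5]=O`. The ring has five carbons: C3, C6, C2, C9 and C8. C3 is the one saturated ring carbon, and it bears a methyl group and the formyl group, whose carbon is C5. On one side of C3 stands C6, which bears the methoxymethyl group and is double-bonded to C2. On the other side stands C8, which bears a hydrogen and is double-bonded to C9. C2 and C9 each bear a hydrogen and are joined by a single bond.

Two paths start here. The shift away from the group is `COC[C:6]1=[CH:2][CH:9]=[CH:8][C@:3]1(C)[CH:5]=O>>COC[C:6]1=[C:3](C)[C@@H:8]([CH:5]=O)[CH:9]=[CH:2]1`. In it C5-C8 forms and C5-C3 breaks; C3-C6 and C9-C2 each rise to a double bond, while C8-C9 and C2-C6 each drop to a single bond. The shift onto the substituted carbon is `COC[C:6]1=[CH:2][CH:9]=[CH:8][C@:3]1(C)[CH:5]=O>>COC[C@@:6]1([CH:5]=O)[CH:2]=[CH:9][CH:8]=[C:3]1C`. In it C5-C6 forms and C5-C3 breaks; C3-C8 and C2-C9 each rise to a double bond, while C6-C2 and C9-C8 each drop to a single bond. Both paths break the same bond and differ in the receiving carbon.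

The forecaster reasoned that the shift onto C6 would build a new quaternary centre and bring C5 up to a carbon shielded by the chain. It argued that the diene left behind on that path would carry a single substituent. The shift onto C8 should meet only a hydrogen at the receiving carbon, and its product diene should carry both the methyl and the methoxymethyl groups on its double bonds. That fuller substitution was thought to stabilise the diene somewhat and to show in the transition state. The forecaster judged that an alkyl group at the receiving carbon would help little with a bridging formyl group. The forecaster reasoned that the flexible chain could turn aside, which would keep the effect limited. The forecaster expected that the shift away from the group would have the lower barrier. It guessed a value for the gap as well.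

Here the level is ωB97M-V/def2-TZVP//B3LYP-D3(BJ)/def2-SVP in the gas phase, energies are told in electronic energy and a barrier is measured from the reactant at its lowest located minimum, save where something else is named. Now the two barriers. The blind forecast that the shift away from the group path would have the lower barrier does not hold: the barrier in electronic energy above the reactant at its lowest located minimum at ωB97M-V/def2-TZVP//B3LYP-D3(BJ)/def2-SVP in the gas phase on the shift away from the group path, 15.6 kcal/mol, is higher than that on the shift onto the substituted carbon path, 13.7 kcal/mol. On the size of the gap, the blind forecast of 1.5 kcal/mol for the gap by which the shift away from the group path would lie below the other, both barriers taken in electronic energy above the reactant at its lowest located minimum at ωB97M-V/def2-TZVP//B3LYP-D3(BJ)/def2-SVP in the gas phase, came out 3.4 kcal/mol too large.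

Next come the saddle points themselves. The bond orders are of Wiberg's kind, in the IAO basis, at B3LYP-D3(BJ)/def2-SVP. The optimised structure has 1.85 Å for C5-C8 and 1.86 Å for C5-C3 at the transition state of the shift away from the group path, and C5-C8 has covered 47% of the way to its product bond order. The calculation then has 1.87 Å for C5-C6 and 1.86 Å for C5-C3 at the transition state of the shift onto the substituted carbon path, and C5-C6 has covered 47% of the way to its product bond order. The transition state is central in both paths. The two paths are about the same in the C5-C3 distance and the share of its change in bond order that C5-C3 has made, all at the transition state.

Now the answer to the question. The shift onto the substituted carbon path is favoured over the shift away from the group path, of the paths computed. As for the margin, the barrier in electronic energy above the reactant at its lowest located minimum at ωB97M-V/def2-TZVP//B3LYP-D3(BJ)/def2-SVP in the gas phase of the shift onto the substituted carbon path lies 1.9 kcal/mol below that of the shift away from the group path.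

The products come next. The reaction energy in electronic energy between the reactant and the product, each at its lowest located minimum at ωB97M-V/def2-TZVP//B3LYP-D3(BJ)/def2-SVP in the gas phase on the shift away from the group path, -0.4 kcal/mol, and that on the shift onto the substituted carbon path, 0.1 kcal/mol, are about the same. A second pair of barriers completes the answer: the barrier in electronic energy above the reactant at its lowest located minimum at B3LYP-D3(BJ)/def2-SVP in the gas phase on the shift away from the group path, 14.7 kcal/mol, is higher than that on the shift onto the substituted carbon path, 13.0 kcal/mol.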